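Which bonds change, and in what sequence, when these two molecules react?

Good question; let us take it slowly. We begin at the reactant end of the path, with the two structures on the left and the two on the right as drawn: `O=[S:8](C(F)F)C(F)F.N#Cc1cccc([C:5](=[O:4])[O:9][OH:6])c1>>O=[S:8](C(F)F)(C(F)F)=[O:6].N#Cc1cccc([C:5]([OH:4])=[O:9])c1`. As drawn, from left to right, this step is an oxidation of a sulfoxide to a sulfone by a peracid. The barrier is computed for the neutral sulfoxide and the neutral peracid in the gas phase, so it gives no rate, and this step alone does not show how a sulfoxide compares with its sulfide.

Read the left side with care. S8 carries one oxygen and two carbon groups, and each of those carbons bears two fluorine atoms. In the peracid, a ring with a cyano group bears C5. C5 is double-bonded to O4 and single-bonded to O9, O9 is joined to O6, and O6 carries H6.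

Now count the oxygens on sulfur: one on the left, two on the right. The new one is O6. On the right, the former H6 is bonded to O4, and the peracid has become a carboxylic acid. So S8-O6 forms and H6-O4 forms, while O6-O9 breaks and O6-H6 breaks. C5 keeps two oxygens, so C5-O4 drops to a single bond and O9-C5 rises to a double bond. Three of the four bonds that form or break meet at O6, and the fourth, H6-O4, joins the hydrogen to O4. The ring, the cyano group and the fluorine atoms stay as they are on both sides.

To follow these bonds we need two conventions. What follows is electronic energy at B3LYP-D3(BJ)/def2-SVP in the gas phase, with each barrier counted from the complex of the two partners, wherever nothing else is named. By bond order is meant the Wiberg bond order in the IAO basis, by charge the IAO charge.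

Keep your eye on O6 and on H6, and take the four bonds S8-O6, H6-O4, O6-H6 and O6-O9 in turn: the point at 4% of the stretch of the path in which the bonds change has an electronic energy at B3LYP-D3(BJ)/def2-SVP in the gas phase of 9.3 kcal/mol above the complex of the two partners, with 2.41 Å for S8-O6 (bond order 0.07), 1.70 Å for H6-O4 (0.11), 1.00 Å for O6-H6 (0.73), 1.44 Å for O6-O9 (0.93).

Where does the transition state lie? The transition state lies at 50% of the stretch of the path in which the bonds change.

How high does the path climb there? The calculation finds a barrier that comes to 19.8 kcal/mol above the complex of the two partners, in electronic energy at B3LYP-D3(BJ)/def2-SVP in the gas phase. Beside it stands a barrier that comes to 30.1 kcal/mol above the complex of the two partners, in electronic energy at ωB97M-V/def2-TZVP//B3LYP-D3(BJ)/def2-SVP in the gas phase.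

How far have the bonds come at that saddle point? The four forming and breaking bonds have made 29% of their change in bond order at the transition state, on average: by that measure (under 40% early, over 60% late) it is early; where it lies on the way, in per cent of the stretch, is another measure.

Do the bonds change together or one after the other? Along the path O6-O9 changes before O6-H6.

And the two bonds of H6? Along the path H6-O4 and O6-H6 change together.

And the new bond to sulfur? S8-O6 is half changed at 63% of the stretch of the path in which the bonds change.

The path runs in one stage.

Return now to S8-O6, H6-O4, O6-H6 and O6-O9 once more, at a second point of the path: the point at 75% of the stretch of the path in which the bonds change has an electronic energy at B3LYP-D3(BJ)/def2-SVP in the gas phase of 13.0 kcal/mol above the complex of the two partners, with 1.78 Å for S8-O6 (bond order 0.71), 1.40 Å for H6-O4 (0.33), 1.14 Å for O6-H6 (0.53), 2.07 Å for O6-O9 (0.20).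

The path goes on beyond the point at 75% of that stretch: the energy there is still 69.4 kcal/mol above the minimum at the product end of the path. The step as drawn shows a reaction energy that comes to -56.4 kcal/mol between the minima at the two ends of the path, in electronic energy at B3LYP-D3(BJ)/def2-SVP in the gas phase. A basis as small as def2-SVP describes oxidised sulfur poorly. This step's reaction energy is better taken from ωB97M-V/def2-TZVP, which on the same geometries gives -69.5 kcal/mol.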